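`CC[C:7](=[CH2:9])[CH2:3][B-:8](F)(F)[N+:2](C)=[CH2:5]`

I start with the ring. Six atoms make it: C9, C7, C3, B8, N2, C5. I walk round once and check each link. C9 is double-bonded to C7. C7 is single-bonded to C3. C3 is bonded to B8. B8 is bonded to N2. N2 is double-bonded to C5. That leaves C5 and C9, with no bond between them in the drawing. So the ring is open at that one place.

Now the groups around it. C7 carries an ethyl group. B8 carries two fluorines. N2 carries a methyl group. B8 has a formal negative charge and N2 has a formal positive charge.

The whole step as drawn is `CC[C:7](=[CH2:9])[CH2:3][B-:8](F)(F)[N+:2](C)=[CH2:5]>>CC[C:7]([CH2:9][CH2:5][N:2](C)[B:8](F)F)=[CH2:3]`.

As drawn, from left to right, this step is a transfer of the allyl group from boron to the imine carbon within the adduct of an allylborane with an imine, over a ring of six, giving an aminoborane.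

I read the right side against the left. C9-C5 forms, and this new bond closes the gap. C3-B8 breaks. That makes one bond formed and one broken. C7-C3 rises to a double bond. C9-C7 drops to a single bond. N2-C5 drops to a single bond. The formal charges on B8 and N2 are gone on the right. C3 is now a methylene end on C7. The ethyl group, the methyl group and the two fluorines stay in place.

Two matters are open for me: where the transition state lies, and how the two drawn bond changes run against each other. I fix my terms now.

Charges are IAO charges and bond orders are Wiberg bond orders in the IAO basis. Unless something else is named, an energy here is an electronic energy at B3LYP-D3(BJ)/def2-SVP in the gas phase and a barrier is counted from the minimum at the reactant end of the path.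

I walk the path from the reactant end. My eyes stay on C9-C5 and C3-B8. The point at 26% of the stretch of the path in which the bonds change has an electronic energy at B3LYP-D3(BJ)/def2-SVP in the gas phase of 3.2 kcal/mol above the minimum at the reactant end of the path, with 2.27 Å for C9-C5 (bond order 0.28), 1.72 Å for C3-B8 (0.72).

Where does the transition state lie? 36% of the stretch of the path in which the bonds change lies before the transition state. The two forming and breaking bonds have made 32% of their change in bond order at the transition state, on average: by that measure (under 40% early, over 60% late) it is early; where it lies on the way, in per cent of the stretch, is another measure.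

How high is the saddle point? The calculation gives a barrier of 3.7 kcal/mol at B3LYP-D3(BJ)/def2-SVP in the gas phase, in electronic energy, above the minimum at the reactant end of the path. Right beside it stands a barrier of 6.5 kcal/mol at ωB97M-V/def2-TZVP//B3LYP-D3(BJ)/def2-SVP in the gas phase, in electronic energy, above the minimum at the reactant end of the path.

Do C9-C5 and C3-B8 change together or one after the other? Along the path C3-B8 lags behind C9-C5. I pin that down bond by bond. C9-C5 is half changed at 42% of the stretch of the path in which the bonds change, and C3-B8 is half changed at 57% of that stretch. Along the path the bonds change in one stage.

I go on along the path and check C9-C5 and C3-B8 once again. The point at 98% of the stretch of the path in which the bonds change has an electronic energy at B3LYP-D3(BJ)/def2-SVP in the gas phase of 17.5 kcal/mol below the minimum at the reactant end of the path, with 1.56 Å for C9-C5 (bond order 0.96), 2.52 Å for C3-B8 (0.08).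

The point at 98% of that stretch is not the path's end: its energy stands 5.9 kcal/mol above the minimum at the product end of the path. The step comes with a -23.4 kcal/mol reaction energy at B3LYP-D3(BJ)/def2-SVP in the gas phase, in electronic energy, between the minima at the two ends of the path.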